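In `N[CH:6]([C:9](=O)O)/[CH:2]=[CH:4]\[CH3:1]>>N/[CH:6]=[CH:2]/[CH:4]=[CH2:1].O=[CH:9]O`, C9-H1 forms, and C1-H1 and C6-C9 break in the same step. The steps classed with this one are steps that start from one molecule, taken from two public data sets and computed anew; they share one pattern of bonds with it: a carbon-hydrogen bond forms, a carbon-carbon bond breaks, a carbon-hydrogen bond breaks, two carbon-carbon single bonds become double bonds and a carbon-carbon double bond becomes a single bond. The class takes in which changing bonds share an atom and leaves out all else in a structure; in size the members go up to 9 non-hydrogen atoms. The reactant is an open-chain amino acid. C6 carries the amino group, one hydrogen and the carboxylic acid group, whose carbon is C9, and it is also joined to C2. C9 bears a carbonyl oxygen and a hydroxyl group besides its bond to C6. C2 and C4 each bear one hydrogen and share a double bond, drawn cis, with C6 and C1 on the same side of it. C1 is a methyl carbon, and H1 is one of its three hydrogens. The chain from C1 through C4 and C2 to C6 links the carbon that gives up H1 to the carbon bonded to C9. C1-C4 rises to a double bond, C2-C4 drops to a single bond, and C6-C2 rises to a double bond. At the saddle point C1, C4, C2, C6, C9 and H1 form a ring of six atoms. Two molecules are formed. One is an aminobutadiene, with C1 as a methylene end and with the amino group on C6 trans to C4 across the new C6-C2 double bond. The other is formic acid, in which C9 bears the former H1, the carbonyl oxygen and the hydroxyl group. The two barriers are taken from the minimum at the reactant end of the path; one level serves throughout, B3LYP-D3(BJ)/def2-SVP, for geometries and harmonic frequencies too; free energies are for an ideal gas at 1 atm, 298.15 K; in this class one molecule passes through the saddle point. To the electronic barrier are added the changes in zero-point energy and thermal enthalpy and the entropy term, which is minus the temperature times the change in entropy. -3.1 kcal/mol: that is the correction of this step, whose barrier is 52.3 kcal/mol in electronic energy and 49.2 kcal/mol in free energy. 30 steps counted for the class: a median correction of -4.2 kcal/mol, four in five between -5.5 kcal/mol and -2.7 kcal/mol; this step's correction lies inside that range. With 4.2 kcal/mol taken off, the electronic barrier met the barrier in free energy within 1.5 kcal/mol in at least four of five counted steps; the same serves for a further step of the class. Here: 52.3 kcal/mol less 4.2 kcal/mol leaves 48.1 kcal/mol, against 49.2 kcal/mol computed: 1.1 kcal/mol apart, inside the margin.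

How often such an estimate holds was counted on some computed cases of the class; for further cases it may hold less often.

This step's electronic barrier is better taken from ωB97M-V/def2-TZVP, which on the same geometries gives 59.9 kcal/mol.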